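The bonds to be made and broken are read from the drawing: `CC(C)[C:3]([C-:9](S(C)(=O)=O)[N+:6](C)=[CH2:5])=[O:4]>>CC(C)[C:3]1=[C:9](S(C)(=O)=O)[N:6](C)[CH2:5][O:4]1`. The step drawn here, read from left to right, is a ring closure of an acyl azomethine ylide to a 4-oxazoline. C5-O4 is the one new bond, and none breaks outright. In the reactant, N6 carries the formal positive charge and C9 the formal negative charge. C9 is bonded to N6, to the sulfur of the methylsulfonyl group, and to C3, the carbonyl carbon. C3 also bears an isopropyl group and its double bond to O4. N6 bears a methyl group and is double-bonded to C5, a methylene end. The step joins this methylene end to the carbonyl oxygen. N6-C5 drops to a single bond, C3-O4 drops to a single bond, and C9-C3 rises to a double bond. New in the product is a five-membered ring of O4, C3, C9, N6 and C5, with both formal charges gone: C5 now bears O4 as well as N6, and the new ring double bond has the sulfonyl group on C9 and the isopropyl group on C3. Counted from the reactant at its lowest located minimum: electronic energies, gas phase, geometries from B3LYP-D3(BJ)/def2-SVP throughout. This step's barrier is 2.3 kcal/mol at B3LYP-D3(BJ)/def2-SVP and 2.1 kcal/mol at B3LYP-D3(BJ)/def2-TZVP: it moves by -0.2 kcal/mol. In its class the 55 steps computed alike have a median move of -0.4 kcal/mol; the middle eight tenths reach from -1.2 kcal/mol to +0.2 kcal/mol: this step lies inside that span. Little comes from the class's median move, -0.4 kcal/mol, so look to the allowance; for a next step computed alike, put the B3LYP-D3(BJ)/def2-TZVP barrier at the B3LYP-D3(BJ)/def2-SVP barrier plus the class's median, allowance 0.8 kcal/mol: it held in eight of ten or more of these steps. Left as they are, this step's two barriers are 0.2 kcal/mol apart; the sum with the median, 1.9 kcal/mol, is 0.2 kcal/mol off, within the allowance. This step is one of the 55 steps counted.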